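`CS[C:4]1=[C:9](C)[C@@H:11]2[O:2][C:7](=O)[C@@:10]1(F)[CH:5]=[CH:3]2`

Let us begin with what sits where on the board. C4 carries the methylthio group and C9 carries the methyl group, and these two carbons share a double bond. C10 is a bridgehead that carries fluorine, and it is joined to C4, to C5 and to the carbonyl carbon C7. C11 is the other bridgehead, which carries a hydrogen and is joined to C9, to C3 and to the ring oxygen O2. C3 and C5 share the remaining double bond of the carbocycle.

Written out, we have `CS[C:4]1=[C:9](C)[C@@H:11]2[O:2][C:7](=O)[C@@:10]1(F)[CH:5]=[CH:3]2>>O=[C:7]=[O:2].CS[c:4]1[c:10](F)[cH:5][cH:3][cH:11][c:9]1C`.

As drawn, from left to right, this step is a retro-Diels-Alder loss of carbon dioxide from the bicyclic adduct of a 2-pyrone and an alkyne.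

Two bonds break as drawn, C10-C7 and C11-O2. The six-membered carbocycle of C4, C9, C11, C3, C5 and C10 ends as a benzene ring, and C7 leaves with O2 as carbon dioxide.

What should we look for in the energies? The forecaster reasoned that the new benzene ring and the carbon dioxide should make the reaction run downhill. The forecaster pictured a fairly synchronous saddle point with both bonds lengthened, and it reasoned that the benzene ring should already be felt there. It expected the fluorine on C10 to raise the barrier a little. It expected the methylthio group on C4 to offset that effect.

Now we need an energy scale: the level is ωB97M-V/def2-TZVP//B3LYP-D3(BJ)/def2-SVP in the gas phase and the energies are given in electronic energy, unless something else is named; a barrier is counted from the reactant at its lowest located minimum.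

How high is the climb to the saddle point? The calculation finds a barrier of 19.5 kcal/mol in electronic energy above the reactant at its lowest located minimum at ωB97M-V/def2-TZVP//B3LYP-D3(BJ)/def2-SVP in the gas phase. The blind forecast of 30.0 kcal/mol for the barrier in electronic energy above the reactant at its lowest located minimum at ωB97M-V/def2-TZVP//B3LYP-D3(BJ)/def2-SVP in the gas phase came out 10.5 kcal/mol too high. The path offers a starting point of its own, and there we read a barrier of 19.2 kcal/mol in electronic energy above the minimum at the reactant end of the path at ωB97M-V/def2-TZVP//B3LYP-D3(BJ)/def2-SVP in the gas phase.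

Next we keep the structures on the board and change the method: with the saddle point and the minima on both sides kept as optimised at B3LYP-D3(BJ)/def2-SVP, the barrier in electronic energy above the reactant at its lowest located minimum in the gas phase comes to 14.0 kcal/mol at B3LYP-D3(BJ)/def2-SVP, 12.4 kcal/mol at B3LYP-D3(BJ)/def2-TZVP, 16.3 kcal/mol at PBE0-D3(BJ)/def2-TZVP, 18.4 kcal/mol at ωB97X-D/def2-TZVP and 19.5 kcal/mol at ωB97M-V/def2-TZVP. We take the shifts one at a time. Going from B3LYP-D3(BJ)/def2-SVP to B3LYP-D3(BJ)/def2-TZVP//B3LYP-D3(BJ)/def2-SVP, in electronic energy in the gas phase, lowers the barrier, counted from the reactant at its lowest located minimum, by 1.6 kcal/mol. Going from B3LYP-D3(BJ)/def2-SVP to PBE0-D3(BJ)/def2-TZVP//B3LYP-D3(BJ)/def2-SVP, in electronic energy in the gas phase, raises the barrier, counted from the reactant at its lowest located minimum, by 2.3 kcal/mol. Going from B3LYP-D3(BJ)/def2-SVP to ωB97X-D/def2-TZVP//B3LYP-D3(BJ)/def2-SVP, in electronic energy in the gas phase, raises the barrier, counted from the reactant at its lowest located minimum, by 4.4 kcal/mol.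

Then we turn to the continuum models. Going from the gas phase to a conductor-like polarizable continuum model of acetonitrile at B3LYP-D3(BJ)/def2-SVP, in electronic energy, lowers the barrier, counted from the reactant at its lowest located minimum, by 1.7 kcal/mol. Going from the gas phase to the SMD (solvation model based on density) continuum model of acetonitrile at B3LYP-D3(BJ)/def2-SVP, in electronic energy, lowers the barrier, counted from the reactant at its lowest located minimum, by 1.5 kcal/mol. Going from the gas phase to a conductor-like polarizable continuum model of toluene at B3LYP-D3(BJ)/def2-SVP, in electronic energy, moves the barrier, counted from the reactant at its lowest located minimum, by 0.9 kcal/mol, which counts as about the same. Going from the gas phase to the SMD (solvation model based on density) continuum model of toluene at B3LYP-D3(BJ)/def2-SVP, in electronic energy, moves the barrier, counted from the reactant at its lowest located minimum, by 0.8 kcal/mol, which counts as about the same.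

Where does the step lead? The path ends on a reaction energy in electronic energy between the minima at the two ends of the path at ωB97M-V/def2-TZVP//B3LYP-D3(BJ)/def2-SVP in the gas phase that comes to -47.6 kcal/mol. Beside it stands a reaction energy in electronic energy between the minima at the two ends of the path at B3LYP-D3(BJ)/def2-SVP in the gas phase that comes to -52.8 kcal/mol. We close the count with a reaction energy in electronic energy between the separate, relaxed molecules of the two sides at ωB97M-V/def2-TZVP//B3LYP-D3(BJ)/def2-SVP in the gas phase that comes to -43.6 kcal/mol. The blind forecast of -52.0 kcal/mol for the reaction energy in electronic energy between the separate, relaxed molecules of the two sides at ωB97M-V/def2-TZVP//B3LYP-D3(BJ)/def2-SVP in the gas phase came out 8.4 kcal/mol too low.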